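`c1ccc(O[C:4]([CH:9]=[C:5]=[O:8])=[O:10])cc1.C[C:2]#[CH:1]>>C[c:2]1[o:10][c:4](Oc2ccccc2)[cH:9][c:5](=[O:8])[cH:1]1`

`c1ccc(O[C:4]([CH:9]=[C:5]=[O:8])=[O:10])cc1.CO[C:2]#[CH:1]>>CO[c:2]1[o:10][c:4](Oc2ccccc2)[cH:9][c:5](=[O:8])[cH:1]1`

Read from left to right, both reactions drawn here are of one class: each is a [4+2] cycloaddition of an alpha-oxoketene with an alkyne to a 4H-pyran-4-one.

One group on the alkyne is the single change between the two drawings: the methyl member carries a methyl group on C2, and the methoxy member carries a methoxy group, bonded through its oxygen, at that same position. In both members the other end of the triple bond, C1, bears a hydrogen. The alkyne is propyne in the methyl member and methoxyacetylene in the methoxy member.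

Both alkynes meet the same alpha-oxoketene, `[O:8]=[C:5]=[CH:9][C:4](=[O:10])Oc1ccccc1`. This is a phenyl ester: the ester carbon C4 holds the carbonyl oxygen O10 and the phenoxy group, and it is bonded to C9, a carbon with one hydrogen. C9 is double-bonded to the ketene carbon C5, which ends in O8.

Two bonds form in each reaction, O10-C2 and C5-C1, so the changed group stands on an atom that takes on a new bond. No bond breaks outright. O10-C4 drops to a single bond, C9-C5 drops to a single bond, and C4-C9 rises to a double bond. The triple bond C2-C1 becomes a double bond.

The methyl member gives `C[c:2]1[cH:1][c:5](=[O:8])[cH:9][c:4](Oc2ccccc2)[o:10]1`, and the methoxy member gives `CO[c:2]1[cH:1][c:5](=[O:8])[cH:9][c:4](Oc2ccccc2)[o:10]1`. Each product has a six-membered ring of five carbons and one oxygen. In that ring, O10 lies between C2, with the changed group, and C4, with the phenoxy group, and C5 holds O8 as a ring carbonyl.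

Every barrier below is computed at B3LYP-D3(BJ)/def2-SVP in the gas phase; no structure is optimised anew for the other kind of energy: geometries and harmonic frequencies are those of B3LYP-D3(BJ)/def2-SVP; the zero of both barriers is the separated molecules; two barriers that lie 1.0 kcal/mol or less apart count as too close to call; the free energies are for 298.15 K, each molecule taken as an ideal gas at 1 atm; from two separated molecules a barrier in free energy also counts the free motion that is lost when the two move as one at the saddle point, which the electronic energy leaves out.

For the methyl member the barrier in electronic energy is 13.8 kcal/mol, for the methoxy member it is 2.9 kcal/mol: the two lie 10.9 kcal/mol apart, and the methoxy member has the lower barrier.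

In free energy, the methyl member has a barrier of 26.0 kcal/mol and the methoxy member one of 15.5 kcal/mol: the two lie 10.5 kcal/mol apart, and the methoxy member has the lower barrier.

The methyl member's barrier moves by +12.2 kcal/mol from electronic energy to free energy, the methoxy member's by +12.6 kcal/mol; the methoxy member's barrier less the methyl member's makes a gap of -10.9 kcal/mol before the change and of -10.5 kcal/mol after, a move of 0.4 kcal/mol.

Across 299 counted pairs of 216 reactions in this class, the sizes of the moves have these medians: 12.7 kcal/mol for a barrier, 0.5 kcal/mol for a gap; for eight of ten gaps the move is 0.8 kcal/mol or less; among the 196 pairs with a called gap in electronic energy the order is the same in free energy for 170, the other way round for none and too close to call for 26; the count holds this pair too.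

Should a further pair of this class come up, take the gap in electronic energy as the estimate of the gap in free energy, usually to within 0.8 kcal/mol; the barriers themselves move at least twice as far: 12.7 kcal/mol in the median against 0.5 kcal/mol; none of these numbers says how accurate the harmonic treatment is.

Here the gap moves by 0.4 kcal/mol and so lies within the 0.8 kcal/mol that eight of ten keep; the order of the two holds, with the methoxy member the lower in electronic energy as in free energy.

How often such an estimate holds was counted on some computed cases of the class; for further cases it may hold less often.

Outside that comparison, on the same geometries, the more reliable ωB97M-V/def2-TZVP gives electronic barriers of 21.3 kcal/mol for the methyl member and 9.6 kcal/mol for the methoxy member.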